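Student: How high is the barrier of this step, and can one saddle point really have several correct barriers?

Tutor: Begin with the drawing, `CC[C:5](=[CH2:6])[CH2:7][S@+:1](C)[CH2-:2]>>CC[C:5]([CH2:6][CH2:2][S:1]C)=[CH2:7]`. On the left, S1 carries a positive charge and three carbon groups: a methyl group, the methylene C2 with its negative charge, and the methylene C7. C7 is joined to C5, which bears an ethyl group and a double bond to the terminal methylene C6. On the right, sulfur is neutral, C2 is bonded to C6, and the double bond lies between C5 and C7. So C6-C2 forms and C7-S1 breaks in the same step, while C5-C7 rises to a double bond and C6-C5 drops to a single bond. At the transition state the reacting atoms form a ring of five atoms.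

The step drawn here, read from left to right, is a [2,3]-sigmatropic rearrangement of an allylic sulfonium or ammonium ylide.

What might one say before any calculation? The forecaster reasoned that C2 bears only hydrogens and should be highly reactive. It expected a low barrier from that. The forecaster judged that a charge-separated reactant with a weak carbon-sulfur bond should collapse to a neutral sulfide. It expected a strongly exothermic step, with a new carbon-carbon single bond and what it mistook for a slightly more substituted alkene on the product side, though the reactant and product alkenes are both disubstituted.

Now to your first question. We have to fix the terms of the count. What follows is electronic energy at ωB97M-V/def2-TZVP on geometries from B3LYP-D3(BJ)/def2-SVP in the gas phase wherever nothing else is named, with each barrier counted from the reactant at its lowest located minimum.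

On those terms the calculation arrives at an 8.1 kcal/mol barrier in electronic energy above the reactant at its lowest located minimum at ωB97M-V/def2-TZVP//B3LYP-D3(BJ)/def2-SVP in the gas phase. For the climb, the blind forecast of 12.0 kcal/mol for the barrier in electronic energy above the reactant at its lowest located minimum at ωB97M-V/def2-TZVP//B3LYP-D3(BJ)/def2-SVP in the gas phase lies 3.9 kcal/mol over the calculated value.

Your second question comes next. Keep the same structures and score them with other methods. With the saddle point and the minima on both sides kept as optimised at B3LYP-D3(BJ)/def2-SVP, the barrier in electronic energy above the reactant at its lowest located minimum in the gas phase comes to 2.2 kcal/mol at B3LYP-D3(BJ)/def2-SVP, 3.7 kcal/mol at B3LYP/6-31G(d), 3.1 kcal/mol at B3LYP-D3(BJ)/6-31G(d), 6.0 kcal/mol at ωB97X-D/def2-SVP and 8.1 kcal/mol at ωB97M-V/def2-TZVP.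

Each alternative can then be set against the method that supplied the geometry. Going from B3LYP-D3(BJ)/def2-SVP to B3LYP/6-31G(d)//B3LYP-D3(BJ)/def2-SVP, in electronic energy in the gas phase, raises the barrier, counted from the reactant at its lowest located minimum, by 1.5 kcal/mol. Next in line, going from B3LYP-D3(BJ)/def2-SVP to B3LYP-D3(BJ)/6-31G(d)//B3LYP-D3(BJ)/def2-SVP, in electronic energy in the gas phase, moves the barrier, counted from the reactant at its lowest located minimum, by 0.9 kcal/mol, which counts as about the same. Third, going from B3LYP-D3(BJ)/def2-SVP to ωB97X-D/def2-SVP//B3LYP-D3(BJ)/def2-SVP, in electronic energy in the gas phase, raises the barrier, counted from the reactant at its lowest located minimum, by 3.8 kcal/mol.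

Every one of these numbers belongs to the same saddle point.

Two solvents and two continuum models remain. Going from the gas phase to a conductor-like polarizable continuum model of acetonitrile at B3LYP-D3(BJ)/def2-SVP, in electronic energy, moves the barrier, counted from the reactant at its lowest located minimum, by 0.6 kcal/mol, which counts as about the same, and going from the gas phase to the SMD (solvation model based on density) continuum model of acetonitrile at B3LYP-D3(BJ)/def2-SVP, in electronic energy, moves the barrier, counted from the reactant at its lowest located minimum, by 0.3 kcal/mol, which counts as about the same. Then, for the other solvent, going from the gas phase to a conductor-like polarizable continuum model of toluene at B3LYP-D3(BJ)/def2-SVP, in electronic energy, moves the barrier, counted from the reactant at its lowest located minimum, by 0.3 kcal/mol, which counts as about the same, and going from the gas phase to the SMD (solvation model based on density) continuum model of toluene at B3LYP-D3(BJ)/def2-SVP, in electronic energy, moves the barrier, counted from the reactant at its lowest located minimum, by 0.0 kcal/mol, which counts as about the same.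

Where does the step lead? The path ends at a -52.5 kcal/mol reaction energy in electronic energy between the minima at the two ends of the path at ωB97M-V/def2-TZVP//B3LYP-D3(BJ)/def2-SVP in the gas phase. The same two minima have a -55.3 kcal/mol reaction energy in electronic energy between the minima at the two ends of the path at B3LYP-D3(BJ)/def2-SVP in the gas phase. The step also has a -53.3 kcal/mol reaction energy in electronic energy between the separate, relaxed molecules of the two sides at ωB97M-V/def2-TZVP//B3LYP-D3(BJ)/def2-SVP in the gas phase. The blind forecast of -50.0 kcal/mol for the reaction energy in electronic energy between the separate, relaxed molecules of the two sides at ωB97M-V/def2-TZVP//B3LYP-D3(BJ)/def2-SVP in the gas phase lies 3.3 kcal/mol over the calculated value.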